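`[CH2:6]=[O+:2][O-:3].CC(C)(C)[CH:1]=[CH2:5]>>CC(C)(C)[CH:1]1[CH2:6][O:2][O:3][CH2:5]1`

`[CH2:6]=[O+:2][O-:3].N#Cc1cccc([CH:1]=[CH2:5])c1>>N#Cc1cccc([CH:1]2[CH2:6][O:2][O:3][CH2:5]2)c1`

Taken from left to right as drawn, the one reaction is a 1,3-dipolar cycloaddition of a carbonyl oxide to an alkene and so is the other.

One change between the two drawings: the group on C1, tert-butyl in the tert-butyl member, 3-cyanophenyl in the 3-cyanophenyl member. Left-hand side, both members: two separate molecules. One is the carbonyl oxide, with C6 doubly bonded to O2, the positive formal charge on O2, and O3, bearing the negative one, bonded to O2. The other is the alkene, with C1 doubly bonded to C5; C5 is a methylene end and C1 carries the group. Right-hand side, both members: one neutral molecule holding a five-membered ring. Its ring path runs C1, C6, O2, O3, C5 and back to C1. Two bonds are new there: C6-C1 forms and O3-C5 forms. C6-O2 drops to a single bond, C1-C5 drops to a single bond, and the formal charges on O2 and O3 are gone. Now the group. It sits directly on C1, an atom whose bonds change: on an alkene carbon on the left-hand side, on a ring carbon on the right-hand side. In the tert-butyl member, the atom attached to C1 is the central carbon of the group. In the 3-cyanophenyl member it is a phenyl ring carbon, and the cyano group stands further off, meta to that attachment.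

Either member's reaction energy is a difference between the separate, relaxed molecules of the two sides: right-hand side less left-hand side; structures are not part of the comparison: reactants and products are the gas-phase ones in both media; lower means more negative or less positive, and a lower member is named only where the two differ by more than 1.0 kcal/mol; only the medium changes; the reaction energies stay electronic and at B3LYP-D3(BJ)/def2-SVP. In the gas phase, -66.7 kcal/mol is computed as the reaction energy of the tert-butyl member, -64.7 kcal/mol as that of the 3-cyanophenyl member; the difference comes to 2.0 kcal/mol, and the lower value belongs to the tert-butyl member. The reaction energies in a conductor-like polarizable continuum model of acetonitrile are -63.0 kcal/mol (the tert-butyl member) and -60.2 kcal/mol (the 3-cyanophenyl member); the two differ by 2.8 kcal/mol, with the tert-butyl member the lower. Run the 3-cyanophenyl member's reaction forwards and the tert-butyl member's backwards, on paper: the energy of that exchange is the 3-cyanophenyl member's reaction energy less the tert-butyl member's. From the gas phase to the conductor-like model of acetonitrile, +3.7 kcal/mol is the shift of the tert-butyl member's reaction energy and +4.5 kcal/mol that of the 3-cyanophenyl member's; the difference between the two changes by 0.8 kcal/mol, from +2.0 kcal/mol to +2.8 kcal/mol. For this class the count runs over 196 pairs, which draw on 175 reactions: a reaction energy shifts by 4.6 kcal/mol in the median, a difference by 0.6 kcal/mol (sizes only); eight in ten differences change by 1.1 kcal/mol at most; a lower member is named in the gas phase in 136 pairs; in the conductor-like model of acetonitrile that member stays lower in 127, gives way in none, and the call is too close in 9; this pair is part of that count. If the pair is a new one of this class, no correction is applied: the difference in the gas phase is taken over in the conductor-like model of acetonitrile, and eight times out of ten that misses by 1.1 kcal/mol or less; the lower member stays the lower in 127 of 136 pairs that can be ranked; the 0.6 kcal/mol of a difference compares with 4.6 kcal/mol for a reaction energy on its own: at least double; the 1.1 kcal/mol reflects how the differences scatter, not how accurate the continuum model is. In this pair the difference changes by 0.8 kcal/mol, within the rule's 1.1 kcal/mol; the ranking is the same both times: the tert-butyl member lies lower in the gas phase and in the conductor-like model of acetonitrile.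

How often such an estimate holds was counted on some computed cases of the class; for further cases it may hold less often.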